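B: In `O=[N+:2]([O-])[C:4](C1OCCO1)(C1OCCO1)[C:1](=[O:9])[O-:7]>>[O:9]=[C:1]=[O:7].[O-][N+:2]([O-])=[C:4](C1OCCO1)C1OCCO1`, how far must C1-C4 stretch before the carbon dioxide unit leaves, and what does that stretch cost?

A: As drawn, from left to right, this step is a loss of carbon dioxide from a nitroacetate anion. Read the left side: C4 carries the nitro group, the carboxylate and two rings. Each ring has five atoms, two of them oxygen.

B: Which bonds have to change?

A: One bond breaks as drawn, C1-C4. O7-C1 rises to a double bond, C4-N2 gains double-bond character, and the nitro group's N=O drops to a single bond. C4 keeps both rings and its nitrogen.

B: Does the path pass through an intermediate, or does one saddle point stand between the two sides?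

A: The path has a single stage.

B: How long is C1-C4 at that saddle point?

A: The optimised structures have C1-C4 measuring 1.59 Å at the reactant end of the path and C1-C4 measuring 2.20 Å at the transition state. The bond orders are of Wiberg's kind, in the IAO basis and the charges are IAO charges, at B3LYP-D3(BJ)/ma-def2-SVP (with p functions on hydrogen).

B: How far has that bond come, and where between reactant and product does the saddle point stand?

A: The calculation finds a C1-C4 bond order of 0.28 at the transition state, and C1-C4 stands at 67% of its change in bond order. This is a late transition state.

B: And the bonds that build the two products?

A: The saddle point holds an O7-C1 bond order of 1.77 at the transition state, an O9-C1 bond order of 1.77 and a C4-N2 bond order of 1.16.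

B: Which carbon takes up electrons as C1-C4 opens?

A: The path starts with a charge of -0.01 e on C4 at the reactant end of the path and arrives at a charge of -0.12 e on C4 at the transition state. The departing carbon shows a charge of 0.52 e on C1 at the reactant end of the path and a charge of 0.61 e on C1 at the transition state.

B: How high is the climb, then?

A: What follows is free energy (harmonic, 1 M) at ωB97M-V/def2-TZVP on geometries from B3LYP-D3(BJ)/ma-def2-SVP (with p functions on hydrogen) in a conductor-like polarizable continuum model of water, with each barrier counted from the reactant at its lowest located minimum, wherever nothing else is named; the geometries were optimised in that medium too. The step needs a barrier that comes to 12.5 kcal/mol in free energy (harmonic, 1 M) above the reactant at its lowest located minimum at ωB97M-V/def2-TZVP//B3LYP-D3(BJ)/ma-def2-SVP (with p functions on hydrogen) in a conductor-like polarizable continuum model of water.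

B: What does the medium do to that climb?

A: The barrier, counted from the reactant at its lowest located minimum, rises by 9.4 kcal/mol on the way from the gas phase into a conductor-like polarizable continuum model of water, at B3LYP-D3(BJ)/ma-def2-SVP (with p functions on hydrogen), both on the geometries optimised in a conductor-like polarizable continuum model of water, in electronic energy.

B: Where does the step end, with the two products apart?

A: The step closes with a reaction energy of -3.5 kcal/mol in free energy (harmonic, 1 M) between the separate, relaxed molecules of the two sides at ωB97M-V/def2-TZVP//B3LYP-D3(BJ)/ma-def2-SVP (with p functions on hydrogen) in a conductor-like polarizable continuum model of water.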